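`CC[C:8]#[N+:9][N-:2]C.CS[C:7]#[C:5]C`

The one thing changed between these two reactions is the group on C7 of the triple bond: methylthio in `CS[C:7]#[C:5]C`, hydroxymethyl in `C[C:5]#[C:7]CO`. Sulfur is attached to C7 in the methylthio member, and carbon is attached to C7 in the hydroxymethyl member. The other end of the triple bond, C5, carries a methyl group in both. Both reactions use the same second component, `CC[C:8]#[N+:9][N-:2]C`, with its chain of C8, N9 and N2.

The methylthio member is drawn as `CC[C:8]#[N+:9][N-:2]C.CS[C:7]#[C:5]C>>CC[c:8]1[n:9][n:2](C)[c:7](SC)[c:5]1C`, and the hydroxymethyl member as `CC[C:8]#[N+:9][N-:2]C.C[C:5]#[C:7]CO>>CC[c:8]1[n:9][n:2](C)[c:7](CO)[c:5]1C`. In each, two bonds form, C8-C5 and N2-C7, and a ring of five atoms closes. C7 gains a bond in this step, and the swapped group sits directly on that atom.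

That leaves a few things for a chemist at the hood to ask. Does a swap on a reacting atom touch the barrier? Does it pull the two new bonds out of balance? Does it change where the step ends?

Take the barrier to begin with. Throughout, energies are given in electronic energy at ωB97M-V/def2-TZVP//B3LYP-D3(BJ)/def2-SVP in the gas phase and a barrier is counted from the separated molecules, unless something else is named. In the calculation, from the hydroxymethyl member to the methylthio member the barrier in electronic energy above the separated molecules at ωB97M-V/def2-TZVP//B3LYP-D3(BJ)/def2-SVP in the gas phase goes up by 2.4 kcal/mol, from 5.0 kcal/mol to 7.4 kcal/mol.

Now to the transition states, bond by bond. For the progress of the bonds, bond orders are Wiberg bond orders in the IAO basis, at B3LYP-D3(BJ)/def2-SVP. The bond to ask about is N2-C7, formed at the carbon that carries the swapped group, and it is set beside C8-C5 at the other end of the triple bond. Does N2-C7 stand apart from C8-C5 with sulfur on C7? The optimised structures answer this: C8-C5 and N2-C7 are about equally far along at the transition state of the methylthio member. And with carbon on C7? Here, at the transition state of the hydroxymethyl member, C8-C5 and N2-C7 are about equally far along.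

How do the two members compare in progress and evenness? Set side by side, the two members are about the same in the mean share of their change in bond order that the two forming bonds have made, the share of its change in bond order that C8-C5 has made, the share of its change in bond order that N2-C7 has made and the synchronicity, all at the transition state. As for the place of the saddle point along the path, the transition state is early in both members.

Where does each reaction end up, once the ring has closed? For the two ring products, the reaction energy in electronic energy between the separate, relaxed molecules of the two sides at ωB97M-V/def2-TZVP//B3LYP-D3(BJ)/def2-SVP in the gas phase for the hydroxymethyl member, -112.0 kcal/mol, and that for the methylthio member, -111.4 kcal/mol, are about the same.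

A second look at the two barriers finds that the barrier in electronic energy above the separated molecules at B3LYP-D3(BJ)/def2-SVP in the gas phase for the methylthio member, 3.8 kcal/mol, is higher than that for the hydroxymethyl member, -0.5 kcal/mol.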